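`C/[N:1]=[CH:3]/C[NH:6][C:8]#N`

We begin with what is on the board. N1 carries a methyl group and is joined by a double bond to C3. C3 bears one hydrogen and a methylene carbon, and that methylene carbon leads on to N6. N6 carries one hydrogen and the cyano group, whose carbon is C8. We write the step as `C/[N:1]=[CH:3]/C[NH:6][C:8]#N>>C[N:1]([C:8]#N)[C@H:3]1C[NH:6]1`. On the right, C3 sits in a three-membered ring with N6 and the methylene carbon, and the cyano group now stands on N1, which keeps its methyl group. N6-C3 forms, N1-C8 forms and N6-C8 breaks, while C3-N1 drops to a single bond. At the transition state the reacting atoms N1, C3, N6 and C8 make a ring of four atoms.

From these structures the forecaster reasoned that the lone pair of N6 would be the nucleophile and C3 the electrophile. The forecaster expected N1 to take on anionic character as N6 closed onto C3. It reasoned that only then would N1 bond to C8 and N6 release it. So N6-C3 should change before N1-C8, on a path in two stages. The forecaster reasoned that a neutral amine adding to a neutral imine with no proton relay would be costly, and it guessed a barrier from that. The forecaster reasoned that a product holding a three-membered ring would lie above the reactant, and that the transition state would resemble it and come late.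

Now we turn to the calculation. Barriers are counted from the minimum at the reactant end of the path; unless something else is named they are given in electronic energy, in the gas phase, at B3LYP-D3(BJ)/def2-SVP. The charges are IAO charges and the bond orders are of Wiberg's kind, in the IAO basis.

Let us put N6-C3, N1-C8 and N6-C8 on the board. 50% into the stretch of the path in which the bonds change, the electronic energy at B3LYP-D3(BJ)/def2-SVP in the gas phase stands at 66.6 kcal/mol above the minimum at the reactant end of the path; N6-C3 is 1.88 Å long (bond order 0.33), N1-C8 is 1.56 Å long (0.72), N6-C8 is 1.56 Å long (0.83).

Where along this stretch does the transition state lie? The transition state lies at 62% of the stretch of the path in which the bonds change. On its position, the blind forecast that the transition state would be late does not hold: judged by how far the bond changes have come, the transition state is central.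

How high does that saddle stand? The calculation gives a barrier in electronic energy above the minimum at the reactant end of the path at B3LYP-D3(BJ)/def2-SVP in the gas phase that comes to 74.0 kcal/mol. Beside it we write a barrier in electronic energy above the minimum at the reactant end of the path at ωB97M-V/def2-TZVP//B3LYP-D3(BJ)/def2-SVP in the gas phase that comes to 74.0 kcal/mol. The blind forecast of 37.0 kcal/mol for the barrier in electronic energy above the minimum at the reactant end of the path at B3LYP-D3(BJ)/def2-SVP in the gas phase came out 37.0 kcal/mol too low.

Do N6-C3 and N6-C8 move as a pair? Along the path N6-C3 and N6-C8 change together. Turning to the sequence of the two new bonds, the blind forecast that N6-C3 would change before N1-C8 along the path has the numbers leaning against it: they put N1-C8 ahead, though not by enough on every measure for a firm call. The forecast that the path would run in two stages does not hold: the path runs in one stage.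

Next on the board come N6 and C8. 100% into the stretch of the path in which the bonds change, the electronic energy at B3LYP-D3(BJ)/def2-SVP in the gas phase stands at 35.8 kcal/mol above the minimum at the reactant end of the path; N6-C3 is 1.45 Å long (bond order 0.98), N1-C8 is 1.37 Å long (1.11), N6-C8 is 2.17 Å long (0.09). The point at 100% of that stretch is not the path's end: its energy stands 18.7 kcal/mol above the minimum at the product end of the path. The step comes with a reaction energy of 17.1 kcal/mol in electronic energy between the minima at the two ends of the path at B3LYP-D3(BJ)/def2-SVP in the gas phase.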